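Question: which bonds change in the step `C[C@@H:6]([C:8]#N)[C@@H:7](N)[C:1](=O)O>>C/[CH:6]=[CH:7]/N.N#[C:8][C:1](=O)O`, what does it give, and how far is its barrier corrected, with what margin for a further step of its kind? The ring of atoms in which the bonds change holds C1, C7, C6 and C8, four atoms at the saddle point. Sorted by what happens to the bonds, this step stands with steps that start from one molecule, from two public data sets, recomputed at one level, in which likewise a carbon-carbon bond forms, two carbon-carbon bonds break and a carbon-carbon single bond becomes a double bond. In the steps of one class the same bonds change and the same ones share an atom; the members have at most 10 non-hydrogen atoms. The reactant, `C[C@@H:6]([C:8]#N)[C@@H:7](N)[C:1](=O)O`, is an amino acid whose main chain runs from the carboxyl carbon C1 through C7 and C6 to a methyl group. C7 is the alpha carbon: it bears the amino group and one hydrogen, and it is bonded to C1 and C6. C6 bears the methyl group, one hydrogen and the cyano carbon C8, which has a triple bond to nitrogen. C1 carries the carbonyl oxygen and the hydroxyl group of the acid. C6 and C7 are both stereocentres as drawn, and the reactant has no bond between C1 and C8. In the step, C1-C8 forms, joining the carboxyl carbon to the cyano carbon. C7-C1 breaks, C6-C8 breaks, and C7-C6 rises to a double bond. Two molecules result. `C/[CH:6]=[CH:7]/N` carries the methyl group on C6 and the amino group on C7, trans across the new double bond, each of these carbons now with one hydrogen. `N#[C:8][C:1](=O)O` carries the cyano group on the carboxyl carbon C1. One level throughout, B3LYP-D3(BJ)/def2-SVP, geometries and harmonic frequencies included; 298.15 K, an ideal gas at 1 atm; in this class one molecule passes through the saddle point; each barrier is taken from the minimum at the reactant end of the path. Three terms lead from the electronic barrier to the free energy of activation: zero-point energy, thermal enthalpy, and minus the temperature times the entropy, each as a change. This step's barrier is 94.7 kcal/mol in electronic energy and 90.6 kcal/mol in free energy: a correction of -4.1 kcal/mol. Taken alone the entropy term amounts to -0.3 kcal/mol; with one molecule, translation is kept and rotation nearly so, and what changes is vibration. Four in five of 406 counted steps of the class show a correction from -3.5 kcal/mol to -1.0 kcal/mol, median -2.1 kcal/mol; this step's correction lies under that range. Taking 2.1 kcal/mol off the electronic barrier of each of these steps gave the one in free energy to within 1.4 kcal/mol in at least four cases in five: the margin to keep. Tried on this step: 94.7 kcal/mol with 2.1 kcal/mol taken off comes to 92.6 kcal/mol; the calculation gives 90.6 kcal/mol: 2.0 kcal/mol off, outside the margin.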